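`Fc1ccc([C@H:4]2[CH:1]=[CH:9][S:7]2)cc1>>Fc1ccc(/[CH:4]=[CH:1]/[CH:9]=[S:7])cc1`

`c1coc([C@@H:4]2[CH:1]=[CH:9][S:7]2)n1>>c1coc(/[CH:4]=[CH:1]/[CH:9]=[S:7])n1`

The pair shown is made of two reactions of a single class: from left to right as drawn, a four-electron ring opening of a 2H-thiete each time.

Same in both the 4-fluorophenyl member and the oxazol-2-yl member: the left-hand side is one molecule, with a four-membered ring of S7, C9, C1 and C4 and a double bond between C9 and C1. The right-hand side is also one molecule, an open chain running C4, C1, C9, S7, so no atom comes in and none leaves. Bond changes, once for both: S7-C4 breaks, and with it the ring is gone. C9-C1 drops to a single bond. C1-C4 rises to a double bond. S7-C9 rises to a double bond, and S7 ends the chain, held by C9 alone.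

The one group that changes is the group on C4. The 4-fluorophenyl member has a fluorinated benzene ring there, with the fluorine para to C4. The oxazol-2-yl member has an oxazole ring there, joined through the carbon between its oxygen and nitrogen. On the left-hand side, the group sits directly on C4, a ring atom whose bonds change, bonded to S7 and C1. On the right-hand side, it sits on that same atom, now one end of the C1-C4 double bond, with C1 and C9 between it and S7.

Reactants and products keep the structures optimised at B3LYP-D3(BJ)/def2-SVP, where their harmonic frequencies are computed as well; a difference of 1.0 kcal/mol or less is too close to call; above that, the lower reaction energy is the more negative or less positive one; the level B3LYP-D3(BJ)/def2-SVP and the gas phase are common to the four reaction energies; either member's reaction energy is a difference between the reactant and the product, each at its lowest located minimum: right-hand side less left-hand side; in the free energies the temperature is 298.15 K and each molecule is an ideal gas at 1 atm.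

Taken in electronic energy, the reaction energy is -14.7 kcal/mol in the 4-fluorophenyl member's case and -16.0 kcal/mol in the oxazol-2-yl member's; the oxazol-2-yl member's reaction energy is the lower of the two, by 1.3 kcal/mol.

The 4-fluorophenyl member's reaction energy in free energy amounts to -15.1 kcal/mol, the oxazol-2-yl member's to -16.4 kcal/mol: a difference of 1.3 kcal/mol, and the oxazol-2-yl member lies lower.

On paper, the oxazol-2-yl member's reaction forwards and the 4-fluorophenyl member's backwards add up to an exchange, whose energy is the oxazol-2-yl member's reaction energy less the 4-fluorophenyl member's.

As the kind of energy changes, the 4-fluorophenyl member's reaction energy shifts by -0.4 kcal/mol, the oxazol-2-yl member's by -0.4 kcal/mol: the difference stays at -1.3 kcal/mol, the same to the tenth.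

Within the class (35 counted pairs from 31 reactions), the median shift of a reaction energy is 0.4 kcal/mol in size, the median change of a difference 0.3 kcal/mol; eight in ten differences change by 0.7 kcal/mol or less; of 26 pairs with a lower member in electronic energy, that member is still the lower in free energy in 26, the other one in none, and the call is too close in none; this pair is part of that count.

If a further pair from the class is to be judged, the difference in electronic energy is kept as the estimate in free energy, with 0.7 kcal/mol either way covering eight cases out of ten; the ranking is kept in 26 of 26 ranked pairs; one reaction energy alone shifts by 0.4 kcal/mol in the median, more than the 0.3 kcal/mol of a difference but short of double; the 0.7 kcal/mol reflects how the differences scatter, not how accurate the harmonic treatment is.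

In this pair the difference is the same to the tenth at both settings, within the rule's 0.7 kcal/mol; the ranking is the same both times: the oxazol-2-yl member lies lower in electronic energy and in free energy.

How often such an estimate holds was counted on some computed cases of the class; for further cases it may hold less often.

B3LYP-D3(BJ)/def2-SVP puts the electronic reaction energies too low: on the same geometries ωB97M-V/def2-TZVP gives -7.1 kcal/mol for the 4-fluorophenyl member and -7.7 kcal/mol for the oxazol-2-yl member.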